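`[H]/N=[CH:4]/[CH:2](C)[CH:1](O)[OH:5]`

Start with the groups. C2 carries a methyl group and a hydrogen and stands between two carbons. On one side is C4, an imine carbon with a hydrogen of its own, double-bonded to a nitrogen that bears a hydrogen. On the other side is C1, which carries a hydrogen and two hydroxyl groups, and the oxygen of one of those hydroxyl groups is O5. The step as drawn is `[H]/N=[CH:4]/[CH:2](C)[CH:1](O)[OH:5]>>C/[CH:2]=[CH:1]/O.[H]/N=[CH:4]/[OH:5]`.

A carbon-oxygen bond forms, a carbon-carbon bond breaks, a carbon-oxygen bond breaks and a carbon-carbon single bond becomes a double bond: this step and the other members of its class, steps that start from one molecule, taken from two public data sets and computed anew, share this pattern of bonds. For the class it counts which bonds change and which of them share an atom, nothing else in the molecule; no member has more than 10 non-hydrogen atoms.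

The reacting atoms are C1, C2, C4 and O5, and O5 is the atom that changes carbon: C1-O5 breaks and C4-O5 forms, and the oxygen takes its hydrogen along. C2-C4 breaks as well, which separates the imine carbon from the chain, so one molecule gives two. At the saddle point, C1, C2, C4 and O5 form a ring of four atoms. C1-C2 rises to a double bond, which makes `C/[CH:2]=[CH:1]/O` an enol with one hydroxyl group left on C1. The other product is `[H]/N=[CH:4]/[OH:5]`, where C4 now bears the hydroxyl group of O5 in place of its old link to C2.

Counted from the minimum at the reactant end of the path: electronic energies, gas phase, geometries from B3LYP-D3(BJ)/def2-SVP throughout. This step's barrier reads 79.2 kcal/mol at M06-2X/def2-TZVP and 76.8 kcal/mol at ωB97M-V/def2-TZVP, a move by -2.4 kcal/mol. The 343 steps of its class computed alike show -2.2 kcal/mol in the median for that change, eight of ten between -3.1 kcal/mol and -0.5 kcal/mol: this step lies inside that span. What carries over to a next step computed alike is the barrier at M06-2X/def2-TZVP plus the class's median, with an allowance of 1.7 kcal/mol, as an estimate of the barrier at ωB97M-V/def2-TZVP: the sum lay that near in eight of ten or more of the steps counted. If nothing is added, this step's barrier at M06-2X/def2-TZVP is 2.4 kcal/mol off the one at ωB97M-V/def2-TZVP; the sum with the median, 77.0 kcal/mol, is 0.2 kcal/mol off, within the allowance. This step is itself among the 343 steps counted.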